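Start with the two molecules and leave the energies aside for a moment. In `COC(=O)C[N:6]=[N+:4]=[N-:9]` you have a chain of three nitrogens: N6, N4 and N9. N6 carries a methylene group, and that methylene carries the methyl ester group. As drawn, N4 bears a formal positive charge and N9 a formal negative one. In `[N:7]#[C:5]c1cc(F)cc(F)c1` the atoms to watch are C5 and N7, the two atoms of the cyano group. What sits next to them? C5 is bonded directly to a benzene ring, and that ring has two fluorine atoms on it.

Now write the step out: `COC(=O)C[N:6]=[N+:4]=[N-:9].Fc1cc(F)cc([C:5]#[N:7])c1>>COC(=O)C[n:6]1[n:4][n:9][n:7][c:5]1-c1cc(F)cc(F)c1`.

As drawn, from left to right, this step is a 1,3-dipolar cycloaddition of an organic azide to a cyano group.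

Which bonds form? Two: N6-C5 and N9-N7. Look at the product and you find a ring of five atoms, made of N6, N4, N9, N7 and C5, with the difluorophenyl ring on C5 and the ester side chain on N6.

So what is open? How high is the barrier on the way to that ring? How far does that number move when you change the level of theory, with the structures held fixed? And what does a surrounding medium do to it?

Let us fix our terms: unless the sentence names something else, read every energy as electronic energy at ωB97M-V/def2-TZVP on geometries from B3LYP-D3(BJ)/def2-SVP in the gas phase and every barrier as measured from the separated molecules. The climb to the saddle point comes out as a barrier of 23.8 kcal/mol above the separated molecules, in electronic energy at ωB97M-V/def2-TZVP//B3LYP-D3(BJ)/def2-SVP in the gas phase.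

What do other levels give for the same structures? The barrier in electronic energy above the separated molecules in the gas phase, always with the saddle point and the minima on both sides as optimised at B3LYP-D3(BJ)/def2-SVP, comes to 18.2 kcal/mol at B3LYP-D3(BJ)/def2-SVP, 27.1 kcal/mol at B3LYP/6-31G(d), 22.3 kcal/mol at PBE0-D3(BJ)/def2-TZVP and 23.8 kcal/mol at ωB97M-V/def2-TZVP.

How far do two of those values stand from the level that supplied the geometries? With B3LYP-D3(BJ)/def2-SVP as the reference, B3LYP/6-31G(d)//B3LYP-D3(BJ)/def2-SVP gives a barrier, counted from the separated molecules, that is 8.9 kcal/mol higher, in electronic energy in the gas phase. Next, with B3LYP-D3(BJ)/def2-SVP as the reference, PBE0-D3(BJ)/def2-TZVP//B3LYP-D3(BJ)/def2-SVP gives a barrier, counted from the separated molecules, that is 4.1 kcal/mol higher, in electronic energy in the gas phase.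

Now for the medium, with two continuum models and two solvents. Take the polar nitrile solvent. Here the barrier, counted from the separated molecules, rises by 1.3 kcal/mol on the way from the gas phase into a conductor-like polarizable continuum model of acetonitrile, at B3LYP-D3(BJ)/def2-SVP, in electronic energy. With the second model, the barrier, counted from the separated molecules, moves by 0.2 kcal/mol on the way from the gas phase into the SMD (solvation model based on density) continuum model of acetonitrile, at B3LYP-D3(BJ)/def2-SVP, in electronic energy: the two values count as about the same.

Then take the other solvent. Here the barrier, counted from the separated molecules, moves by 0.9 kcal/mol on the way from the gas phase into a conductor-like polarizable continuum model of toluene, at B3LYP-D3(BJ)/def2-SVP, in electronic energy: the two values count as about the same. With the second model, the barrier, counted from the separated molecules, moves by 0.1 kcal/mol on the way from the gas phase into the SMD (solvation model based on density) continuum model of toluene, at B3LYP-D3(BJ)/def2-SVP, in electronic energy: the two values count as about the same.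

And where does the step lead you? The step comes with a reaction energy that comes to -24.3 kcal/mol between the minima at the two ends of the path, in electronic energy at B3LYP-D3(BJ)/def2-SVP in the gas phase. It ends with a reaction energy that comes to -28.3 kcal/mol between the minima at the two ends of the path, in electronic energy at ωB97M-V/def2-TZVP//B3LYP-D3(BJ)/def2-SVP in the gas phase.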